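How far along its path does the saddle point of this step lie, and how does that compare with other steps of its kind?

Start with the drawing, and with what sits on each reacting atom: `C[C:4](F)=[C:5]=O.C1[CH:6]=[CH:1]1>>C[C@@:4]1(F)[C:5](=O)[C@H:6]2C[C@@H:1]12`. On the left stands `C[C:4](F)=[C:5]=O`. Its C4 carries a methyl group and a fluorine atom, and a double bond joins it to C5. C5 carries one oxygen atom, held by a double bond of its own, so C5 has two double bonds and bears no hydrogen. The partner is `[CH:1]1=[CH:6]C1`, a cyclopropene. C6 and C1 are joined by the double bond of that ring. Each of them carries one hydrogen, and each is bonded to the same methylene carbon, which is the third member of the ring and carries two hydrogens. On this side of the arrow, then, one reacting atom bears a methyl group and a fluorine atom, one bears the oxygen, and the other two bear the same groups as each other.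

The step drawn here, read from left to right, is a [2+2] cycloaddition of a ketene with an alkene to a cyclobutanone.

Now read the labels across the arrow. Two bonds form, both between the partners: C4-C1 and C5-C6. Inside each partner one bond changes as well. C4-C5 drops to a single bond, and C6-C1 drops to a single bond. The carbon-oxygen double bond stays in place on C5 and becomes the carbonyl group of the product.

Walking round the new ring, one meets C4, C5, C6 and C1, and then C4 again. The two new bonds differ in what they join. C4-C1 ties the carbon with the methyl group and the fluorine atom to a carbon of the old three-membered ring, and C5-C6 ties the carbonyl carbon to the other carbon of that old double bond.

In the product, C4 holds the methyl group, the fluorine atom, C5 and C1, all by single bonds. C6 and C1 each keep their hydrogen and stay bonded to the methylene carbon. The product therefore contains a four-membered ring and a three-membered ring that share one carbon-carbon bond. As drawn, it has a defined configuration at C4, C6 and C1.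

Counted from the complex of the two partners, the energies are electronic, at B3LYP-D3(BJ)/def2-SVP in the gas phase; how far a bond has come is measured by the share made of its change in Wiberg bond order from end to end of the path. The step has a barrier of 6.7 kcal/mol and a reaction energy of -62.5 kcal/mol. The saddle point has C4-C1 at 2.86 Å (bond order 0.10) and C5-C6 at 1.94 Å (bond order 0.39). There the two forming bonds have come 24% of their way on the mean; in its class, 53 steps computed alike, the median is 41% and eight of ten lie between 26% and 49%: this step lies under the lower end of that span. Halved at the median of their reaction energies, -28.4 kcal/mol, these steps show a median of 30% at the saddle points of the more downhill half and of 47% in the other half: in this class the bonds have come less far at the saddle points of the more downhill steps; this step is of the more downhill half. Beside two other classes computed alike, from the most downhill on, each with its median reaction energy and the median of how far the bonds have come at its saddle points: a 1,3-dipolar cycloaddition of a nitrile imine to an alkyne, 149 steps: -107.9 kcal/mol, 15%; this step's class, 53 steps: -28.4 kcal/mol, 41%; a 1,5-shift of an acyl group between the two oxygens of an enol ester of a 1,3-dicarbonyl compound, 73 steps: +0.3 kcal/mol, 50%. Of every 100 steps of this step's class 0 have the bond in C4-C1's place further along at the saddle point, 100 the one in C5-C6's place, and in 0 the two are level or no call can be made; in this step C5-C6 is the further along.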